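Look at the bonds in `CC(=O)c1ccc[c:8]([N+:1]#[C-:7])c1>>CC(=O)c1ccc[c:8]([C:7]#[N:1])c1`: C8-C7 has to be made and C8-N1 has to be broken. The left side is an aryl isocyanide. The ring carbon C8 holds the nitrogen N1, and N1 is triply bonded to the end carbon C7. As drawn, N1 carries a formal plus charge and C7 a formal minus charge. The right side is the nitrile. Here C8 holds C7, C7 is triply bonded to N1, and N1 stands at the end with no formal charge. The two formal charges on the left cancel and the right side has none, so the molecule is neutral at both ends of the step.

Nothing is added and nothing leaves. Every atom on the left turns up on the right, so this is an isomerisation of one molecule, with no partner and no reagent. A triple bond is drawn in the two-atom group on both sides, and that group stays whole. It simply turns end for end on the ring: the ring lets go of its nitrogen end and takes hold of its carbon end.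

The rest of the molecule looks on. The ring has six carbons, and the acetyl group stands on a ring carbon with one ring carbon between it and C8. The acetyl group and the ring hydrogens keep all their bonds in this step. Both bond changes sit at C8.

For a chemist planning to run this, one question comes next: how high is the pass between the two isomers?

No structure was relaxed in a solvent: each number there rests on single points at the gas-phase geometries and is set against the gas phase; energies are electronic, at B3LYP-D3(BJ)/def2-SVP, the barrier counted from the minimum at the reactant end of the path; 0.5 kcal/mol or less counts as about the same. For this one step the calculation gives a barrier of 42.1 kcal/mol in the gas phase. For acetonitrile, the conductor-like model raises the barrier by 0.5 kcal/mol; SMD lowers it by 0.3 kcal/mol: both count as about the same as in the gas phase. For toluene, the conductor-like model raises the barrier by 0.3 kcal/mol; SMD lowers it by 0.2 kcal/mol: both count as about the same as in the gas phase. Between the two solvents in the conductor-like model the barrier differs by 0.2 kcal/mol, which counts as about the same. The charges are IAO charges. The labelled atoms are C8, the ring carbon that bears the group, N1, its nitrogen, and C7, its end carbon; at them C8-C7 forms and C8-N1 breaks. Signs aside, the labelled atoms bear about as much charge at the transition state as at the reactant end of the path. In every 100 steps computed alike whose labelled atoms bear about as much charge, signs aside, at the transition state, acetonitrile in the conductor-like model lowers the barrier in 47, raises it in 18 and leaves it about the same in 35: this step belongs to the 35 with about the same barrier; in SMD acetonitrile leaves this step's barrier about the same.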